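Student: How high is the barrier when `[H]/N=C(/C)CC(N)=O` falls apart into `C=C=O` and `[H]/N=C(/C)N`, and what does the transition state look like?

Tutor: Let me start with what a forecaster thought on seeing nothing but the drawn structures. The forecaster pictured a fragmentation through a small ring, in which the geometry would force poor orbital overlap. It reasoned that stretching the amide carbon-nitrogen bond would be expensive, since that bond should carry partial double-bond character through the neighbouring carbonyl group. The forecaster judged the carbon-carbon bond to be an ordinary single bond with no special activation. It thought that the methylene carbon would have to change its hybridisation as the cumulene develops, and that this fragment should be high in energy. The forecaster expected the other fragment to win back some stabilisation through conjugation, but it thought that this would not offset the cost. From all this, and from the absence of any proton shuttle, the forecaster guessed its barrier. For the lengths, the forecaster reasoned that the carbon-carbon bond would be stretched distinctly at the saddle point. It expected the amide bond to be stretched less, since it thought that this cleavage would trail the carbon-carbon cleavage. For the position, the forecaster argued that a costly profile would push the saddle point toward the products, and it guessed a late transition state.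

Now let us walk through the step itself, beginning with what can be read off the drawing. Here is the reaction with labels on the reacting atoms: `[H]/N=[C:8](/C)[CH2:2][C:3](=O)[NH2:9]>>O=[C:3]=[CH2:2].[H]/N=[C:8](/C)[NH2:9]`. The methylene carbon C2 sits between the imine carbon C8 and the carbonyl carbon C3, and C3 bears the amino nitrogen N9. One bond, C8-N9, forms. Two bonds are given up: C2-C8 breaks and C3-N9 breaks. C2-C3 rises to a double bond. The reacting atoms C8, C2, C3 and N9 form a ring of four atoms at the transition state.

The geometry comes next. In the starting molecule the optimised structure has C2-C8 measuring 1.52 Å at the reactant end of the path and C3-N9 measuring 1.36 Å. At the saddle point the carbon-carbon contact appears as C2-C8 measuring 2.22 Å at the transition state. On that distance, the forecast of 2.10 Å for C2-C8 was 0.12 Å too short, which counts as a hit. The amide bond is found as C3-N9 measuring 1.52 Å. The forecast of 1.90 Å for C3-N9 was 0.38 Å too long. The new contact stands as C8-N9 measuring 1.83 Å, and it ends as C8-N9 measuring 1.38 Å at the product end of the path.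

Lengths tell only part of how far a bond has come, and bond orders add to them. A word on definitions: charges are IAO charges and bond orders are Wiberg bond orders in the IAO basis, at B3LYP-D3(BJ)/def2-SVP. For the two bonds that are given up, the bond order of C3-N9 at the transition state, 0.83, is larger than that of C2-C8, 0.34. The bond between them shows a C2-C3 bond order of 1.29 at the transition state. Counted as progress, C2-C8 has covered 66% of the way to its product bond order, while C3-N9 has covered 33% of the way to its product bond order. For the bond being made, C8-N9 has covered 42% of the way to its product bond order. Along the whole route, along the path the bonds change in one stage. The charge on the methylene carbon can be followed too: the analysis assigns a charge of -0.33 e on C2 at the reactant end of the path and then a charge of -0.48 e on C2 at the transition state. For the ring as a whole, on average the three forming and breaking bonds stand at 47% of their change in bond order. As to where the saddle point lies between the two ends, the blind forecast that the transition state would be late does not hold: the transition state is central.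

That leaves your question about the height. The convention comes before any energy: unless something else is named, an energy here is an electronic energy at ωB97M-V/def2-TZVP on geometries from B3LYP-D3(BJ)/def2-SVP in the gas phase, and a barrier is counted from the minimum at the reactant end of the path. The two ends of the path are separated by a reaction energy in electronic energy between the minima at the two ends of the path at ωB97M-V/def2-TZVP//B3LYP-D3(BJ)/def2-SVP in the gas phase that comes to 30.0 kcal/mol. Two other functionals can be consulted for the climb. One of them yields a barrier of 75.2 kcal/mol in electronic energy above the minimum at the reactant end of the path at B3LYP-D3(BJ)/def2-SVP in the gas phase. Another yields a barrier of 78.6 kcal/mol in electronic energy above the minimum at the reactant end of the path at M06-2X/def2-TZVP//B3LYP-D3(BJ)/def2-SVP in the gas phase. The reference method of this discussion arrives at a barrier of 79.7 kcal/mol in electronic energy above the minimum at the reactant end of the path at ωB97M-V/def2-TZVP//B3LYP-D3(BJ)/def2-SVP in the gas phase. Set beside that value, the blind forecast of 56.0 kcal/mol for the barrier in electronic energy above the minimum at the reactant end of the path at ωB97M-V/def2-TZVP//B3LYP-D3(BJ)/def2-SVP in the gas phase was 23.7 kcal/mol too low.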